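Notes to self on one step. The forecaster saw the structures, the list of bonds that change, the level and the medium. It saw no number of the calculation: no energy, no length, no bond order. The step it had in front of it was this: `[H]/[C-:9]=[NH+:7]/[C:1](C)(C)[OH:2]>>[H]/[N:7]=[CH:9]/[O:2][CH:1](C)C`.

Reading the left side, C1 carries two methyl groups and the hydroxyl oxygen O2, and C1 is also bonded to N7. N7 has a formal positive charge and is doubly bonded to C9, which has a formal negative charge. On the right side, O2 is bonded to both C9 and C1, C1 carries the former H2 and the two methyl groups, and N7 is doubly bonded to C9. Two bonds form, C9-O2 and C1-H2. Two bonds break, O2-H2 and C1-N7.

Now the forecast. The forecaster pictured all four changes happening in one motion through a cyclic arrangement. It reasoned that the two methyl groups and the oxygen lone pair would help C1-N7 to break by stabilising positive character at C1. It pictured this cation-like C1 pulling H2 away from O2. It expected that cooperation to lower the barrier relative to a purely stepwise path. It argued that a hydrogen bridging two heavy atoms in a small cyclic array would still cost energy. From these two thoughts the forecaster guessed a figure for the barrier. For the look of the transition state, the forecaster reasoned that a strongly exothermic step should have a transition state that is not late. It argued that a hydrogen transfer should stay near the midpoint of the hydrogen coordinate because the light atom would have to be roughly shared at the saddle. The forecaster concluded that the transition state would be central. It guessed one length each for O2-H2 and C1-H2 at that point.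

On to the calculation. The level is ωB97M-V/def2-TZVP//B3LYP-D3(BJ)/def2-SVP in the gas phase and the energies are given in electronic energy, unless something else is named; a barrier is counted from the minimum at the reactant end of the path. The two ends of the path come first, and the calculation gives a reaction energy in electronic energy between the minima at the two ends of the path at ωB97M-V/def2-TZVP//B3LYP-D3(BJ)/def2-SVP in the gas phase that comes to -37.8 kcal/mol. The climb itself comes out as a 91.1 kcal/mol barrier in electronic energy above the minimum at the reactant end of the path at ωB97M-V/def2-TZVP//B3LYP-D3(BJ)/def2-SVP in the gas phase. The blind forecast of 42.0 kcal/mol for the barrier in electronic energy above the minimum at the reactant end of the path at ωB97M-V/def2-TZVP//B3LYP-D3(BJ)/def2-SVP in the gas phase was 49.1 kcal/mol too low.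

Next, the hydrogen. The optimised structures have an O2-H2 distance of 0.97 Å at the reactant end of the path and an O2-H2 distance of 1.15 Å at the transition state. The forecast of 1.20 Å for O2-H2 was 0.05 Å too long, which counts as a hit. On the carbon side, the calculation sets a C1-H2 distance of 1.10 Å at the product end of the path beside a C1-H2 distance of 1.39 Å at the transition state. The forecast of 1.45 Å for C1-H2 was 0.06 Å too long, which counts as a hit.

Now the two heavy-atom bonds. The structures give a C1-N7 distance of 1.49 Å at the reactant end of the path and a C1-N7 distance of 2.23 Å at the transition state. On the oxygen side there is a C9-O2 distance of 1.33 Å at the product end of the path next to a C9-O2 distance of 2.02 Å at the transition state.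

Bond orders are Wiberg bond orders in the IAO basis and charges are IAO charges, at B3LYP-D3(BJ)/def2-SVP. Along the path the bonds change in one stage, and along the path O2-H2 and C1-H2 change together. The bond order of C9-O2 at the transition state, 0.36, and that of C1-H2, 0.34, are about the same, and the bond order of C1-N7 at the transition state, 0.22, is smaller than that of O2-H2, 0.48. C9-O2 stands at 31% of its change in bond order at the transition state, and C1-H2 stands at 36% of its change in bond order. O2-H2 stands at 45% of its change in bond order, and C1-N7 stands at 76% of its change in bond order. The four forming and breaking bonds have made 47% of their change in bond order on average. As to the position of the saddle, the blind forecast that the transition state would be central holds: the transition state is central.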